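`O[O-:3].C=C[CH2:1][Cl:7]`

Two bonds are at stake: O3-C1 forms, and C1-Cl7 breaks. Everything beyond that has to be shown, and I will take nothing on trust.

The structures come first. The reactants are `O[O-:3]` and `C=C[CH2:1][Cl:7]`. O3 is the oxygen that bears the formal negative charge, and its only neighbour is a second oxygen that carries a hydrogen. C1 is a methylene carbon, joined on one side to a vinyl group and on the other to Cl7. The products are `C=C[CH2:1][O:3]O` and `[Cl-:7]`. The negative charge that is drawn on O3 at the start is drawn on Cl7 at the end, and the carbon-carbon double bond is drawn the same on both sides.

What is open? Where do the three atoms of interest stand at the reactant end of the path, and where at the product end? How high is the barrier, and where on the path does its top lie? Do the two bonds change at once, or one after the other?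

A question about bonds needs a yardstick, and here the bond orders are of Wiberg's kind, in the IAO basis and the charges are IAO charges. A question about energy needs a convention as well: unless something else is named, an energy here is an electronic energy at B3LYP-D3(BJ)/ma-def2-SVP (with p functions on hydrogen) in a conductor-like polarizable continuum model of acetonitrile, and a barrier is counted from the complex of the two partners; the geometries were optimised in that medium too.

Now to the reactant end, where the things to look at are the distance from O3 to C1 and the state of the bond that holds Cl7. In the optimised path, 1% into the stretch of the path in which the bonds change, the electronic energy at B3LYP-D3(BJ)/ma-def2-SVP (with p functions on hydrogen) in a conductor-like polarizable continuum model of acetonitrile stands at 1.5 kcal/mol above the complex of the two partners; O3-C1 is 2.79 Å long (bond order 0.04), C1-Cl7 is 1.89 Å long (0.86).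

The next thing to know is the top of the climb. Its place is settled by the bond changes: the transition state comes at 35% of the stretch of the path in which the bonds change. For its height the calculation finds a barrier of 3.3 kcal/mol in electronic energy above the complex of the two partners at B3LYP-D3(BJ)/ma-def2-SVP (with p functions on hydrogen) in a conductor-like polarizable continuum model of acetonitrile. A sceptic asks for a second opinion on the same geometries, and a single-point energy supplies a barrier of 6.9 kcal/mol in electronic energy above the complex of the two partners at ωB97M-V/def2-TZVP//B3LYP-D3(BJ)/ma-def2-SVP (with p functions on hydrogen) in a conductor-like polarizable continuum model of acetonitrile.

Beyond the top, the same two distances and the same two bond orders are worth a look again near the product end, along with the energy there. Computed at that end, 96% into the stretch of the path in which the bonds change, the electronic energy at B3LYP-D3(BJ)/ma-def2-SVP (with p functions on hydrogen) in a conductor-like polarizable continuum model of acetonitrile stands at 29.0 kcal/mol below the complex of the two partners; O3-C1 is 1.58 Å long (bond order 0.82), C1-Cl7 is 2.84 Å long (0.04).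

One question remains, that of sequence, and it needs its own answer from the whole course of the bond orders: along the path C1-Cl7 changes before O3-C1.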